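The phenyl member: `c1ccc([CH:6]=[N+:4]=[N-:1])cc1.C[C:8]#[CH:7]>>C[C:8]1=[CH:7][N:1]=[N:4][C@@H:6]1c1ccccc1`. The phenylsulfonyl member: `O=S(=O)(c1ccccc1)[CH:6]=[N+:4]=[N-:1].C[C:8]#[CH:7]>>C[C:8]1=[CH:7][N:1]=[N:4][C@@H:6]1S(=O)(=O)c1ccccc1`. The two reactions shown share their class: either one, taken from left to right as drawn, is a 1,3-dipolar cycloaddition of a diazo compound to an alkyne.

Both members start from the same alkyne, `C[C:8]#[CH:7]`, whose terminal carbon C7 carries a hydrogen and whose inner carbon C8 carries the methyl group. They also share a diazo unit, in which C6 is doubly bonded to N4 and N4 to the terminal N1, with a formal positive charge on N4 and a formal negative charge on N1. The left-hand side of the phenyl member pairs the alkyne with `c1ccc([CH:6]=[N+:4]=[N-:1])cc1`, and that of the phenylsulfonyl member pairs it with `O=S(=O)(c1ccccc1)[CH:6]=[N+:4]=[N-:1]`. The right-hand side of each holds one molecule, `C[C:8]1=[CH:7][N:1]=[N:4][C@@H:6]1c1ccccc1` for the phenyl member and `C[C:8]1=[CH:7][N:1]=[N:4][C@@H:6]1S(=O)(=O)c1ccccc1` for the phenylsulfonyl member: a five-membered ring of C6, C8, C7, N1 and N4, with no formal charges. The right-hand side has two bonds that the left-hand side has not: C6-C8 forms, and N1-C7 forms. No bond between two atoms is gone. C6-N4 drops to a single bond, and C8-C7, a triple bond on the left, stands as a double bond on the right. The one group changed is the substituent on C6, an atom whose bonds change, and it stands there on both sides. In the phenyl member a ring carbon of the phenyl group is bound to C6. In the phenylsulfonyl member a sulfur atom is bound to C6, and that sulfur bears two oxygens and a phenyl ring.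

For both members the reaction energy is taken between the separate, relaxed molecules of the two sides, right-hand side less left-hand side; the four reaction energies are electronic energies, computed for the gas phase; at neither level is a structure relaxed again: reactants and products stand as optimised at B3LYP-D3(BJ)/def2-SVP; lower means further towards the negative; at 1.0 kcal/mol or less apart, two reaction energies are too close to call. At B3LYP/def2-SVP the phenyl member shows a reaction energy of -41.7 kcal/mol, the phenylsulfonyl member one of -48.2 kcal/mol; the difference comes to 6.5 kcal/mol, and the lower value belongs to the phenylsulfonyl member. For the reaction energy at B3LYP-D3(BJ)/def2-SVP the calculation returns -48.5 kcal/mol for the phenyl member and -57.3 kcal/mol for the phenylsulfonyl member; the two differ by 8.8 kcal/mol, with the phenylsulfonyl member the lower. On paper, the phenylsulfonyl member's reaction forwards and the phenyl member's backwards add up to an exchange, whose energy is the phenylsulfonyl member's reaction energy less the phenyl member's. Putting B3LYP-D3(BJ)/def2-SVP in place of B3LYP/def2-SVP shifts the phenyl member's reaction energy by -6.8 kcal/mol and the phenylsulfonyl member's by -9.1 kcal/mol: the difference goes from -6.5 kcal/mol to -8.8 kcal/mol, a change of 2.3 kcal/mol. For this class the count runs over 566 pairs, which draw on 491 reactions: by size, reaction energies shift by 6.8 kcal/mol in the median and differences change by 0.8 kcal/mol; eight in ten differences change by no more than 1.6 kcal/mol; 415 pairs can be ranked at B3LYP/def2-SVP, and at B3LYP-D3(BJ)/def2-SVP the ranking is unchanged in 372, reversed in 7 and lost, as too close, in 36; this pair is one of the pairs counted for the class. Given a further pair from this class, the difference at B3LYP/def2-SVP serves as the estimate at B3LYP-D3(BJ)/def2-SVP, to within 1.6 kcal/mol eight times out of ten; the ranking is kept in 372 of 415 ranked pairs; one reaction energy alone shifts by 6.8 kcal/mol in the median, at least double the 0.8 kcal/mol of a difference; the counts compare one setting with the other and give no verdict on either level. This pair: a change of 2.3 kcal/mol in the difference, outside the 1.6 kcal/mol that covers eight pairs in ten; and the phenylsulfonyl member keeps the lower reaction energy from B3LYP/def2-SVP to B3LYP-D3(BJ)/def2-SVP.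

How often such an estimate holds was counted on some computed cases of the class; for further cases it may hold less often.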